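The first molecule, `C[C:5]1=[N+:3]([O-:1])CCC1`, is a five-membered ring with three methylene groups. A methyl group sits on C5, C5 is double-bonded to N3, and N3 carries O1 with its negative charge. In the second molecule, `C/[CH:9]=[CH:4]/C(F)(F)F`, C9 carries a methyl group and C4 carries a trifluoromethyl group.

What do the two molecules make? The step as drawn is `C[C:5]1=[N+:3]([O-:1])CCC1.C/[CH:9]=[CH:4]/C(F)(F)F>>C[C@@:5]12CCC[N:3]1[O:1][C@@H:9](C)[C@@H:4]2C(F)(F)F`.

As drawn, from left to right, this step is a 1,3-dipolar cycloaddition of a nitrone to an alkene.

Which bonds change? C5-C4 forms and O1-C9 forms. C5-N3 drops to a single bond and C4-C9 drops to a single bond. The methyl-bearing C5 ends up with four bonds to carbon and nitrogen, and no hydrogen.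

What should all this cost? The forecaster reasoned that the trifluoromethyl group would help electronically. It thought that substituents on both alkene ends would hinder the approach. It also reasoned that building a quaternary centre at C5 would add to the barrier. The forecaster expected a clearly exothermic reaction. It reasoned that trading two pi bonds for two sigma bonds would release energy, and that building a bicyclic system would give some of that back.

How high is the saddle point? What follows is electronic energy at ωB97M-V/def2-TZVP on geometries from B3LYP-D3(BJ)/def2-SVP in the gas phase, with each barrier counted from the separated molecules, wherever nothing else is named. On that footing the calculation finds a 9.9 kcal/mol barrier above the separated molecules, in electronic energy at ωB97M-V/def2-TZVP//B3LYP-D3(BJ)/def2-SVP in the gas phase. The blind forecast of 15.0 kcal/mol for the barrier in electronic energy above the separated molecules at ωB97M-V/def2-TZVP//B3LYP-D3(BJ)/def2-SVP in the gas phase was 5.1 kcal/mol too high.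

Does the number depend on where the count begins? The two partners also form a complex, and from that minimum the same saddle point stands at a 19.4 kcal/mol barrier above the complex of the two partners, in electronic energy at ωB97M-V/def2-TZVP//B3LYP-D3(BJ)/def2-SVP in the gas phase. Counted from the complex of the two partners the barrier in electronic energy at B3LYP-D3(BJ)/def2-SVP in the gas phase is 12.4 kcal/mol higher than counted from the separated molecules. The depth of the complex is no sharp number here: in a double-zeta basis close partners borrow each other's basis functions, and that lowers both the complex and the transition state by a few kcal/mol against the separated molecules.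

What does another level make of the same structures? With the saddle point and the minima on both sides kept as optimised at B3LYP-D3(BJ)/def2-SVP, the barrier in electronic energy above the separated molecules in the gas phase comes to 4.5 kcal/mol at B3LYP-D3(BJ)/def2-SVP, 4.9 kcal/mol at M06-2X/6-31G(d), 3.9 kcal/mol at PBE0-D3(BJ)/def2-SVP, 6.2 kcal/mol at ωB97X-D/def2-SVP and 9.9 kcal/mol at ωB97M-V/def2-TZVP.

Each of the other levels can be set against the level of the geometries. For the first, from B3LYP-D3(BJ)/def2-SVP to M06-2X/6-31G(d)//B3LYP-D3(BJ)/def2-SVP the barrier, counted from the separated molecules, moves by 0.4 kcal/mol: the two values count as about the same; both barriers are in electronic energy in the gas phase. For the second, from B3LYP-D3(BJ)/def2-SVP to PBE0-D3(BJ)/def2-SVP//B3LYP-D3(BJ)/def2-SVP the barrier, counted from the separated molecules, moves by 0.6 kcal/mol: the two values count as about the same; both barriers are in electronic energy in the gas phase. For the third, from B3LYP-D3(BJ)/def2-SVP to ωB97X-D/def2-SVP//B3LYP-D3(BJ)/def2-SVP the barrier, counted from the separated molecules, rises by 1.7 kcal/mol; both barriers are in electronic energy in the gas phase.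

Where does the step lead? The step has a reaction energy that comes to -30.9 kcal/mol between the separate, relaxed molecules of the two sides, in electronic energy at ωB97M-V/def2-TZVP//B3LYP-D3(BJ)/def2-SVP in the gas phase. The blind forecast of -25.0 kcal/mol for the reaction energy in electronic energy between the separate, relaxed molecules of the two sides at ωB97M-V/def2-TZVP//B3LYP-D3(BJ)/def2-SVP in the gas phase was 5.9 kcal/mol too high. The path has a reaction energy that comes to -21.4 kcal/mol between the minima at the two ends of the path, in electronic energy at ωB97M-V/def2-TZVP//B3LYP-D3(BJ)/def2-SVP in the gas phase. The same path also shows a reaction energy that comes to -14.5 kcal/mol between the minima at the two ends of the path, in electronic energy at B3LYP-D3(BJ)/def2-SVP in the gas phase.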